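Which bonds change in this step, and what barrier does it have in two kinds of calculation?

Start with the groups around the reacting atoms, and keep the reaction as drawn in front of you: `C[C@H:5](c1ccco1)[C:1](=O)[CH:7]=[N+:8]=[N-:9]>>C[C@H:5](c1ccco1)[CH:7]=[C:1]=O.[N:8]#[N:9]`. As drawn, from left to right, this step is a Wolff rearrangement.

Take the reactant from the middle outward. C1 is a carbonyl carbon: it carries an oxygen by a double bond and stands between two other carbons. On one side lies C5, a stereocentre that bears a methyl group, a hydrogen and a furan ring. That ring has five members, one of them oxygen, and it is attached to C5 through the ring carbon next to that oxygen. On the other side of C1 lies C7, which bears one hydrogen and the diazo group. C7 is doubly bonded to N8, N8 is doubly bonded to N9, and N9 ends the chain. As drawn, N8 carries the formal positive charge and N9 the formal negative charge.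

Now read across the arrow. Two bonds break: C7-N8 and C5-C1. One bond forms: C5-C7. The carbon C5, with its methyl group, hydrogen and furan ring all still in place, has exchanged its neighbour C1 for C7. The two nitrogens leave as dinitrogen, `[N:8]#[N:9]`, where N8-N9 is a triple bond. C1-C7 rises to a double bond, and the product `C[C@@H:5]([CH:7]=[C:1]=O)c1ccco1` is a ketene: C1 now bears the oxygen and C7, with a double bond to each, and C7 bears its hydrogen and C5.

Electronic energies in the gas phase, barriers from the reactant at its lowest located minimum; both levels on geometries from B3LYP-D3(BJ)/def2-SVP. The barrier of this step: 43.0 kcal/mol at B3LYP-D3(BJ)/def2-SVP; 35.1 kcal/mol at ωB97M-V/def2-TZVP; the move, -7.9 kcal/mol. Over 97 steps of the class, computed alike, that change has a median of -10.2 kcal/mol; its middle eight tenths run from -11.1 kcal/mol to -8.2 kcal/mol: this step lies over the upper end of that span. The barrier at B3LYP-D3(BJ)/def2-SVP with the class's median added came within 2.0 kcal/mol of the barrier at ωB97M-V/def2-TZVP in eight of ten or more of these steps: allow for as much on a next step of the class. On this step itself 43.0 kcal/mol with the median added gives 32.8 kcal/mol, 2.3 kcal/mol from the 35.1 kcal/mol at ωB97M-V/def2-TZVP: outside that allowance.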